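The ring of `[O:10]=[C:5]1[O:4][C:1](Cl)=[C:3](F)[C:8]1=[O:2]` has five atoms. C5 carries the carbonyl oxygen O10 and stands between the ring oxygen O4 and C8, and C8 carries the carbonyl oxygen O2. Chlorine sits on C1 and fluorine on C3, the two carbons of the ring double bond; C1 is joined to O4, and C3 is joined to C8. The step as drawn is `F[C:3]1=[C:1](Cl)[O:4][C:5](=[O:10])[C:8]1=[O:2]>>[O+:10]#[C-:5].F[C:3]([C:1](Cl)=[O:4])=[C:8]=[O:2]`. As drawn, from left to right, this step is a loss of carbon monoxide from a furan-2,3-dione to an alpha-oxoketene. Two bonds break, O4-C5 and C5-C8, so C5 leaves with O10 as carbon monoxide. As drawn, C3-C1 drops to a single bond, C8-C3 rises to a double bond, O4-C1 rises to a double bond and C5-O10 rises to a triple bond.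

The forecaster pictured one cyclic shift of electrons with no intermediate, and it expected a path in one stage. The forecaster reasoned that the bond between the carbonyl carbons C5 and C8 would be weak and that the ester-type O4-C5 would be stronger. It expected C5-C8 to lengthen first and O4-C5 to lag within the same stage. The forecaster judged the loss of carbon monoxide to be roughly thermoneutral, and it concluded that the transition state should be central. It guessed the barrier from fragmentations of this type, and it reasoned that the weak bond would keep the barrier from being higher.

The calculation follows the step from the reactant end. What follows is electronic energy at B3LYP-D3(BJ)/def2-SVP in the gas phase, with each barrier counted from the minimum at the reactant end of the path, wherever nothing else is named. The charges are IAO charges and the bond orders are of Wiberg's kind, in the IAO basis. Look to C5 and its two breaking bonds: 24% of the way along the stretch of the path in which the bonds change, the electronic energy at B3LYP-D3(BJ)/def2-SVP in the gas phase lies 15.0 kcal/mol above the minimum at the reactant end of the path; O4-C5 measures 1.95 Å (bond order 0.36), C5-C8 measures 1.58 Å (0.84).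

Where does the transition state lie? The transition state is reached at 55% of the stretch of the path in which the bonds change. The blind forecast that the transition state would be central does not hold: the two breaking bonds have made 70% of their change in bond order at the transition state, on average: by that measure (under 40% early, over 60% late) it is late; where it lies on the way, in per cent of the stretch, is another measure.

Do O4-C5 and C5-C8 change together or one after the other? The blind forecast that C5-C8 would change before O4-C5 along the path does not hold: along the path C5-C8 lags behind O4-C5. O4-C5 reaches half of its change at 18% of the stretch of the path in which the bonds change, and C5-C8 reaches half of its change at 52% of that stretch.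

How high is the climb? It comes out as a barrier of 22.1 kcal/mol at ωB97M-V/def2-TZVP//B3LYP-D3(BJ)/def2-SVP in the gas phase, in electronic energy, above the minimum at the reactant end of the path. The path itself carries a barrier of 21.7 kcal/mol at B3LYP-D3(BJ)/def2-SVP in the gas phase, in electronic energy, above the minimum at the reactant end of the path. The blind forecast of 30.0 kcal/mol for the barrier in electronic energy above the minimum at the reactant end of the path at B3LYP-D3(BJ)/def2-SVP in the gas phase was 8.3 kcal/mol too high. On the shape of the profile, the blind forecast that the path would run in one stage holds: the path has a single stage.

Then C5-C8 is the bond to look at: 74% of the way along the stretch of the path in which the bonds change, the electronic energy at B3LYP-D3(BJ)/def2-SVP in the gas phase lies 20.4 kcal/mol above the minimum at the reactant end of the path; O4-C5 measures 2.40 Å (bond order 0.08), C5-C8 measures 2.31 Å (0.19). The point at 74% of that stretch is not the path's end: its energy stands 7.3 kcal/mol above the minimum at the product end of the path. The step has a 13.1 kcal/mol reaction energy at B3LYP-D3(BJ)/def2-SVP in the gas phase, in electronic energy, between the minima at the two ends of the path. At this level and between these minima, the step is more uphill than the forecaster's guess of roughly thermoneutral.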